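In the reaction `C[CH:1](O)[CH:4](C)[NH:6][OH:9]>>C[CH2:1]O.C/[CH:4]=[NH+:6]/[O-:9]` two bonds must break, C1-C4 and O9-H9, and one must form, C1-H9. H9 starts on O9 and ends on C1, and C1 keeps its methyl and hydroxyl groups. The other fragment holds C4, N6 and O9; C4-N6 rises to a double bond, and the drawn product carries a formal positive charge on N6 and a formal negative charge on O9. One molecule becomes two, and the chain is cut between the carbon that bears the hydroxyl group and the carbon that bears the nitrogen.

The saddle point of this step and the minima on both sides of it were optimised at B3LYP-D3(BJ)/def2-SVP in the gas phase. Every other level named below is a single point on those structures. Three questions are open. How high is the barrier at each level? What reaction energy does each level give? By how much does each barrier shift against the geometry's own level?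

Barriers are counted from the minimum at the reactant end of the path; unless something else is named they are given in electronic energy, in the gas phase, at B3LYP-D3(BJ)/def2-SVP. For the step as drawn, the calculation finds a barrier of 54.7 kcal/mol in electronic energy above the minimum at the reactant end of the path at B3LYP-D3(BJ)/def2-SVP in the gas phase. The first single point keeps the basis set and leaves the dispersion term out. It comes to a barrier of 54.4 kcal/mol in electronic energy above the minimum at the reactant end of the path at B3LYP/def2-SVP//B3LYP-D3(BJ)/def2-SVP in the gas phase. The second single point changes both the functional and the basis set. That calculation returns a barrier of 61.7 kcal/mol in electronic energy above the minimum at the reactant end of the path at ωB97M-V/def2-TZVP//B3LYP-D3(BJ)/def2-SVP in the gas phase.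

Now the two ends of the path, in the same order. The optimisation itself yields a reaction energy in electronic energy between the minima at the two ends of the path at B3LYP-D3(BJ)/def2-SVP in the gas phase that comes to 7.7 kcal/mol. The first single point brings a reaction energy in electronic energy between the minima at the two ends of the path at B3LYP/def2-SVP//B3LYP-D3(BJ)/def2-SVP in the gas phase that comes to 4.7 kcal/mol. The second single point brings a reaction energy in electronic energy between the minima at the two ends of the path at ωB97M-V/def2-TZVP//B3LYP-D3(BJ)/def2-SVP in the gas phase that comes to 15.1 kcal/mol.

Now the shifts of the barrier, each taken against the geometry's own level. At B3LYP-D3(BJ)/def2-SVP, in electronic energy, the D3(BJ) dispersion term moves the barrier, counted from the minimum at the reactant end of the path, by 0.3 kcal/mol, which counts as about the same. For the second single point, in electronic energy in the gas phase, the change from B3LYP-D3(BJ)/def2-SVP to ωB97M-V/def2-TZVP//B3LYP-D3(BJ)/def2-SVP raises the barrier, counted from the minimum at the reactant end of the path, by 7.0 kcal/mol.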